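The bonds at stake in `O=[S@@:1](c1ccccc1Cl)[O:4][CH2:6][C:5](Cl)=[CH2:3]>>O=[S:1](c1ccccc1Cl)([CH2:3][C:5](Cl)=[CH2:6])=[O:4]` are C3-S1, which forms, and C6-O4, which breaks. As drawn, from left to right, this step is a [2,3] rearrangement of an allyl sulfinate to an allyl sulfone. In the same step C3-C5 drops to a single bond, C5-C6 rises to a double bond and O4-S1 rises to a double bond. The reacting atoms S1, O4, C6, C5 and C3 form a ring of five atoms at the transition state. The chlorine stays on C5 and the chlorophenyl ring stays on S1.

One saddle point joins these two structures. How high is it? Does its height depend on the kind of energy quoted? Does it depend on the level of theory used on the same geometries? And where does the step end?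

The height needs a convention before it can be named. Unless the sentence names something else, read every energy as electronic energy at ωB97M-V/def2-TZVP on geometries from B3LYP-D3(BJ)/def2-SVP in the gas phase and every barrier as measured from the reactant at its lowest located minimum. On that footing the calculation places the saddle point at a barrier of 40.3 kcal/mol at ωB97M-V/def2-TZVP//B3LYP-D3(BJ)/def2-SVP in the gas phase, in electronic energy, above the reactant at its lowest located minimum.

What happens to that number as the bare electronic energy gives way to the other kinds? Counting zero-point energy gives a barrier of 39.0 kcal/mol at ωB97M-V/def2-TZVP//B3LYP-D3(BJ)/def2-SVP in the gas phase, in electronic energy with zero-point energy, above the reactant at its lowest located minimum. Enthalpy comes out as a barrier of 38.7 kcal/mol at ωB97M-V/def2-TZVP//B3LYP-D3(BJ)/def2-SVP in the gas phase, in enthalpy, above the reactant at its lowest located minimum. The free energy of activation is the difference in Gibbs free energy between the transition state and the reactant. For this step the saddle point stands at a barrier of 40.0 kcal/mol at ωB97M-V/def2-TZVP//B3LYP-D3(BJ)/def2-SVP in the gas phase, in free energy (harmonic, 1 atm), above the reactant at its lowest located minimum. The treatment of the low modes brings a barrier of 39.4 kcal/mol at ωB97M-V/def2-TZVP//B3LYP-D3(BJ)/def2-SVP in the gas phase, in free energy (low modes after Grimme, 1 atm), above the reactant at its lowest located minimum. The standard state is the remaining choice here: the harmonic treatment comes to a barrier of 40.0 kcal/mol at ωB97M-V/def2-TZVP//B3LYP-D3(BJ)/def2-SVP in the gas phase, in free energy (harmonic, 1 M), above the reactant at its lowest located minimum, and the treatment of the low modes comes to a barrier of 39.4 kcal/mol at ωB97M-V/def2-TZVP//B3LYP-D3(BJ)/def2-SVP in the gas phase, in free energy (low modes after Grimme, 1 M), above the reactant at its lowest located minimum.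

The saddle point and its minima can stay exactly as optimised while the energy is evaluated anew. What does each level then give? The barrier in electronic energy above the reactant at its lowest located minimum in the gas phase, always with the saddle point and the minima on both sides as optimised at B3LYP-D3(BJ)/def2-SVP, comes to 40.0 kcal/mol at B3LYP-D3(BJ)/def2-SVP, 36.7 kcal/mol at B3LYP/6-31G(d), 44.0 kcal/mol at ωB97X-D/6-311+G(d,p), 46.9 kcal/mol at ωB97X-D/def2-SVP and 40.3 kcal/mol at ωB97M-V/def2-TZVP. These values can also be read against the level that produced the geometries. In one comparison, in electronic energy in the gas phase, the change from B3LYP-D3(BJ)/def2-SVP to B3LYP/6-31G(d)//B3LYP-D3(BJ)/def2-SVP lowers the barrier, counted from the reactant at its lowest located minimum, by 3.3 kcal/mol. In a second, in electronic energy in the gas phase, the change from B3LYP-D3(BJ)/def2-SVP to ωB97X-D/6-311+G(d,p)//B3LYP-D3(BJ)/def2-SVP raises the barrier, counted from the reactant at its lowest located minimum, by 4.0 kcal/mol. In a third, in electronic energy in the gas phase, the change from B3LYP-D3(BJ)/def2-SVP to ωB97X-D/def2-SVP//B3LYP-D3(BJ)/def2-SVP raises the barrier, counted from the reactant at its lowest located minimum, by 6.9 kcal/mol.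

One question remains: where does the step lead? The step has a reaction energy of 5.4 kcal/mol at B3LYP-D3(BJ)/def2-SVP in the gas phase, in electronic energy, between the minima at the two ends of the path. The same step has a reaction energy of -7.9 kcal/mol at ωB97M-V/def2-TZVP//B3LYP-D3(BJ)/def2-SVP in the gas phase, in electronic energy, between the minima at the two ends of the path.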